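The starting material `[CH2:9]=[CH:4][CH2:11][O:3][c:10]1[cH:7][cH:6][cH:8]c(COC)c1` is a benzene ring that carries an allyloxy group on C10 and a methoxymethyl group two ring positions away. The oxygen O3 is joined to the allyl methylene C11, which is followed by C4 and the terminal alkene carbon C9. Next to C10 in the ring stands C7, which bears only a hydrogen. In the product `[CH2:11]=[CH:4][CH2:9][C@@H:7]1[CH:6]=[CH:8]C(COC)=C[C:10]1=[O:3]` the allyl chain has moved from oxygen to that ring carbon. C7-C9 forms and O3-C11 breaks. C4-C9 drops to a single bond and C4-C11 becomes a double bond. C10-O3 rises to a double bond, so the ring now holds a ketone, and C7 has become a saturated carbon with four single bonds. The methoxymethyl group stands on the ring carbon opposite C7 and is not part of the reacting atoms. Six atoms, O3, C10, C7, C9, C4 and C11, make up the ring at the transition state, and the path treated here has the boat shape.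

How high should the climb be? The forecaster reasoned that the benzene ring must give up its special stabilisation on the way to the saddle point, and that this should make the step costlier than the same shift in an open-chain ether. It expected the boat shape to add a further cost over the chair. The methoxymethyl group was thought to change the barrier hardly at all. For the reaction energy, the forecaster argued that the new carbonyl and the new carbon-carbon bond would not pay for the lost ring stabilisation, so the product should lie somewhat above the ether.

A word on conventions: unless something else is named, an energy here is an electronic energy at ωB97M-V/def2-TZVP on geometries from B3LYP-D3(BJ)/def2-SVP in the gas phase, and a barrier is counted from the reactant at its lowest located minimum. For this saddle point the calculation finds a barrier of 44.8 kcal/mol in electronic energy above the reactant at its lowest located minimum at ωB97M-V/def2-TZVP//B3LYP-D3(BJ)/def2-SVP in the gas phase. On the height of the climb, the blind forecast of 35.0 kcal/mol for the barrier in electronic energy above the reactant at its lowest located minimum at ωB97M-V/def2-TZVP//B3LYP-D3(BJ)/def2-SVP in the gas phase was 9.8 kcal/mol too low. The blind forecast of 6.0 kcal/mol for the reaction energy in electronic energy between the separate, relaxed molecules of the two sides at ωB97M-V/def2-TZVP//B3LYP-D3(BJ)/def2-SVP in the gas phase was 2.1 kcal/mol too low.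

That same saddle point can be quoted in other kinds of energy. With the vibrations included step by step, going from electronic energy to electronic energy with zero-point energy at B3LYP-D3(BJ)/def2-SVP in the gas phase lowers the barrier, counted from the reactant at its lowest located minimum, by 1.8 kcal/mol. Next, going from electronic energy to enthalpy at B3LYP-D3(BJ)/def2-SVP in the gas phase lowers the barrier, counted from the reactant at its lowest located minimum, by 2.0 kcal/mol. The harmonic free energy comes out as a barrier of 43.8 kcal/mol in free energy (harmonic, 1 atm) above the reactant at its lowest located minimum at ωB97M-V/def2-TZVP//B3LYP-D3(BJ)/def2-SVP in the gas phase. In the treatment of low modes after Grimme, each vibration's entropy is placed between that of a harmonic oscillator and that of a free rotor, closer to the rotor the softer the vibration, while zero-point energy and enthalpy stay harmonic. Treated this way, the step has a barrier of 43.5 kcal/mol in free energy (low modes after Grimme, 1 atm) above the reactant at its lowest located minimum at ωB97M-V/def2-TZVP//B3LYP-D3(BJ)/def2-SVP in the gas phase. At the other standard state the result is a barrier of 43.5 kcal/mol in free energy (low modes after Grimme, 1 M) above the reactant at its lowest located minimum at ωB97M-V/def2-TZVP//B3LYP-D3(BJ)/def2-SVP in the gas phase.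

There remains the starting point of the count. Following the path back from the saddle point to the ether gives a barrier of 44.1 kcal/mol in electronic energy above the minimum at the reactant end of the path at ωB97M-V/def2-TZVP//B3LYP-D3(BJ)/def2-SVP in the gas phase.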